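Which bonds have to be made and broken in `COC(=O)C[C:2]#[N+:7][S-:6].C[CH:3]=[CH2:9]>>COC(=O)C[C:2]1=[N:7][S:6][C@H:3](C)[CH2:9]1`?

As drawn, from left to right, this step is a 1,3-dipolar cycloaddition of a nitrile sulfide to an alkene. C2-C9 and S6-C3 have to be made. Nothing has to be broken outright. C9-C3, the double bond of propene, drops to a single bond, and C2-N7, drawn triple in the nitrile sulfide, is drawn double in the product. Now take the two molecules in turn. The nitrile sulfide is a chain of three atoms, C2, N7 and S6, with a formal plus charge on N7 and a formal minus charge on S6. C2 carries a methylene group, and that methylene group carries a methyl ester. In propene, C9 is the methylene end of the double bond, with two hydrogens, and C3 carries one hydrogen and the methyl group. The drawing pairs the ends in one particular way: S6 bonds to the methyl-bearing C3, and C2 bonds to C9. The product is a five-membered ring of C2, N7, S6, C3 and C9, and it carries no formal charges. C3 is a stereocentre in the product, drawn as one configuration.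

All barriers rest on electronic energies from B3LYP-D3(BJ)/def2-SVP; each barrier stands above the separated molecules; every structure stays as optimised in the gas phase; a solvent model changes the energy alone. From the gas phase to a conductor-like polarizable continuum model of toluene this step's barrier goes from 4.7 kcal/mol to 6.2 kcal/mol: a change of +1.5 kcal/mol. In the class as counted, 570 steps, the shifts centre on a median of +1.4 kcal/mol, with eight of ten inside +0.9 kcal/mol to +2.3 kcal/mol; this step belongs to those counted and lies within that span. Where a further step of this class comes in, add 1.4 kcal/mol to its barrier in the gas phase to estimate the one in the conductor-like model of toluene; the margin that goes with the estimate is 0.9 kcal/mol, the span's greatest distance from the median; the margin takes up the spread of the shift: how near a continuum model comes to a real solvent is another matter; at 0.9 kcal/mol the margin is over half of the median's 1.4 kcal/mol: the rule says which way the barrier shifts rather than how far. Taking this step as the case, 4.7 kcal/mol plus 1.4 kcal/mol is 6.1 kcal/mol; computed in the conductor-like model of toluene, the barrier is 6.2 kcal/mol; the gap, 0.1 kcal/mol, lies inside the margin; with nothing added the gap would be 1.5 kcal/mol.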